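What happens when these two molecules meet, `O=C1CC[N+:4](=[CH2:1])[N-:7]1.C[Se][CH:9]=[CH2:3]>>C[Se][C@@H:9]1[CH2:1][N:4]2CCC(=O)[N:7]2[CH2:3]1`, how high is the barrier, and what does the transition state look like?

At first sight the forecaster pictured a stabilized dipole with a conjugated carbonyl meeting a mildly activated alkene. The step drawn here, read from left to right, is a 1,3-dipolar cycloaddition of an azomethine imine to an alkene. Partner A is `[CH2:1]=[N+:4]1CCC(=O)[N-:7]1`, which bears C1, N4 and N7, and partner B is `[CH2:3]=[CH:9][Se]C`, which bears C3 and C9.

Let us read the drawing together before going on. In partner A a ring of five atoms holds N4 and N7 side by side, with the carbonyl carbon attached to N7. C1 is a methylene group outside the ring, joined by a double bond to N4. N4 carries the formal plus charge and N7 the formal minus charge. In partner B the methylseleno group stands on C9, and C9 is joined by a double bond to the terminal methylene carbon C3. Two bonds form: C1-C9 and N7-C3. C1-N4 drops to a single bond, and so does C9-C3. The product as drawn holds two rings of five atoms that share a nitrogen-nitrogen bond.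

Now back to the forecast, which was made from these structures alone. The forecaster reasoned that C1 would be the electrophilic end of the dipole and C3 the nucleophilic carbon of the alkene. It reasoned that the pairing of C1 with C9 would then run against frontier polarization. It judged that the two forming bonds should develop to a fairly similar extent. It expected C1-C9 to be somewhat shorter than N7-C3 at the transition state. The forecaster argued that the selenium lone pair would keep C9 electron-rich and would delay closure at C3, but it was probably mistaken about C9, since that lone pair mainly enriches the far carbon, C3. The forecaster concluded that the transition state would be central. It expected the loss of entropy in a step joining two molecules to add to the cost in free energy.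

Now let us turn to the calculation, and begin with the saddle point. The path runs in one stage. Its optimised geometry has C1-C9 measuring 2.19 Å at the transition state. The forecast of 2.22 Å for C1-C9 turned out 0.03 Å too long, which counts as a hit. The second forming bond appears in the same structure with N7-C3 measuring 2.18 Å. The forecast of 2.38 Å for N7-C3 turned out 0.20 Å too long. For scale, compare C1-C9 measuring 1.54 Å at the product end of the path and N7-C3 measuring 1.44 Å.

Distances are one yardstick. A second yardstick helps here, and by bond order is meant the Wiberg bond order in the IAO basis, by charge the IAO charge, at B3LYP-D3(BJ)/def2-SVP. The saddle point has C1-C9 with a bond order of 0.39 at the transition state and N7-C3 with a bond order of 0.34. The two bonds drawn double in the reactants show C1-N4 with a bond order of 1.38 and C9-C3 with a bond order of 1.52. Put as progress, C1-C9 stands at 39% of its change in bond order and N7-C3 stands at 34% of its change in bond order. The two forming bonds have made 37% of their change in bond order on average, with a synchronicity of 0.94 at the transition state. C1-C9 and N7-C3 are about equally far along at the transition state. The blind forecast that the transition state would be central does not hold: the transition state is early.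

Stay with the saddle point a moment and ask where the electrons have gone. Partner A has given up 0.03 e of charge at the transition state, and partner B has taken up 0.03 e of charge at the transition state. The frontier orbitals belong beside that. One side of the orbital ledger has the HOMO of partner A at -6.2 eV at B3LYP-D3(BJ)/def2-SVP and the LUMO of partner A at -1.7 eV at B3LYP-D3(BJ)/def2-SVP. The other side has the HOMO of partner B at -5.7 eV at B3LYP-D3(BJ)/def2-SVP and the LUMO of partner B at 0.2 eV at B3LYP-D3(BJ)/def2-SVP. The gap from the HOMO of partner A to the LUMO of partner B at B3LYP-D3(BJ)/def2-SVP, 6.4 eV, is larger than the gap from the HOMO of partner B to the LUMO of partner A at B3LYP-D3(BJ)/def2-SVP, 4.0 eV.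

Now we can talk about energy, and we need to agree on the terms. Energies are given in free energy (low modes after Grimme, 1 M) at M06-2X/def2-TZVP//B3LYP-D3(BJ)/def2-SVP in the gas phase and a barrier is counted from the separated molecules, unless something else is named. Reaching the saddle point asks for 12.9 kcal/mol of electronic energy to distort partner A into its transition-state shape at B3LYP-D3(BJ)/def2-SVP in the gas phase. It also asks for 11.9 kcal/mol of electronic energy to distort partner B into its transition-state shape at B3LYP-D3(BJ)/def2-SVP in the gas phase. Against that stands an electronic interaction energy of -19.7 kcal/mol between the two distorted partners at the transition state at B3LYP-D3(BJ)/def2-SVP in the gas phase. On the electronic side the calculation reaches a barrier of 5.2 kcal/mol at B3LYP-D3(BJ)/def2-SVP in the gas phase, in electronic energy, above the separated molecules. Continuum surroundings were tried as well. At B3LYP-D3(BJ)/def2-SVP, in electronic energy, the SMD (solvation model based on density) continuum model of toluene in place of the gas phase raises the barrier, counted from the separated molecules, by 1.6 kcal/mol. At B3LYP-D3(BJ)/def2-SVP, in electronic energy, the SMD (solvation model based on density) continuum model of acetonitrile in place of the gas phase raises the barrier, counted from the separated molecules, by 4.4 kcal/mol. The whole step is worth a -25.2 kcal/mol reaction energy at M06-2X/def2-TZVP//B3LYP-D3(BJ)/def2-SVP in the gas phase, in free energy (low modes after Grimme, 1 M), between the separate, relaxed molecules of the two sides.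

That leaves your question about the height of the barrier, and several methods can be set side by side on it. On the geometries optimised at B3LYP-D3(BJ)/def2-SVP, the saddle point's and those of the minima on both sides, the barrier in free energy (low modes after Grimme, 1 M) above the separated molecules in the gas phase comes to 18.4 kcal/mol at B3LYP-D3(BJ)/def2-SVP, 17.3 kcal/mol at B3LYP-D3(BJ)/6-31G(d), 19.0 kcal/mol at M06-2X/6-31G(d), 16.7 kcal/mol at PBE0-D3(BJ)/def2-SVP and 24.0 kcal/mol at M06-2X/def2-TZVP. The blind forecast of 24.0 kcal/mol for the barrier in free energy (low modes after Grimme, 1 M) above the separated molecules at M06-2X/def2-TZVP//B3LYP-D3(BJ)/def2-SVP in the gas phase turned out exactly right, which counts as a hit.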